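The bonds to be made and broken are read from `C[SiH:8](C)[O:6]/[CH:9]=[CH:4]\[CH:5]=[N:7]\c1ccc(C#N)cc1>>C[SiH:8](C)[N:7](c1ccc(C#N)cc1)/[CH:5]=[CH:4]\[CH:9]=[O:6]`: N7-Si8 forms and O6-Si8 breaks. The step drawn here, read from left to right, is a 1,5-shift of a silyl group from oxygen to nitrogen. The reactant `C[SiH:8](C)[O:6]/[CH:9]=[CH:4]\[CH:5]=[N:7]\c1ccc(C#N)cc1` is one open chain that holds a silyl enol ether at one end and an imine at the other: O6 is bonded to Si8 and to C9, a double bond joins C9 and C4, and a second double bond joins C5 and N7. The product `C[SiH:8](C)[N:7](/[CH:5]=[CH:4]\[CH:9]=[O:6])c1ccc(C#N)cc1` is an open chain with an enamine at one end and an aldehyde at the other, and Si8 stands on N7. Between the two drawings, N7-C5 drops to a single bond, C4-C9 drops to a single bond, C5-C4 rises to a double bond and C9-O6 rises to a double bond. Si8 carries two methyl groups and one hydrogen beside the bond that breaks and the bond that forms. N7, the atom that takes up Si8, also bears a phenyl ring with a cyano group para to the nitrogen. As drawn, O6 and C5 stand cis across the C9-C4 double bond of the reactant, and N7 and C9 stand cis across the C5-C4 double bond of the product. Neither molecule carries a formal charge. Throughout this class one molecule becomes another; the geometries, the harmonic frequencies and the energies all come from one level, B3LYP-D3(BJ)/def2-SVP in the gas phase; the two reaction energies told here are taken between the reactant and the product, each at its lowest located minimum, as the product side's energy less the reactant side's. A correction of +0.5 kcal/mol leads from this step's reaction energy of 3.3 kcal/mol in electronic energy to 3.8 kcal/mol with zero-point energy. The correction is a change in zero-point energy, the energy that every vibration keeps even at absolute zero: as many molecules leave as entered, and what changes is how stiff the vibrations are. For the 14,077 computed steps of whatever class in which one molecule becomes another, the largest with 26 non-hydrogen atoms, the median of the corrections is 0.0 kcal/mol and four in five fall between -0.9 kcal/mol and +1.8 kcal/mol; so a step of no known class is estimated by its electronic reaction energy unchanged, with 1.8 kcal/mol as the margin. For the 66 steps counted in this class alone the correction has a median of +0.7 kcal/mol and spans +0.3 kcal/mol to +1.0 kcal/mol in four cases of five; the step told here stands inside that range. The reaction energy with zero-point energy of a further step of this class is estimated by its electronic reaction energy plus 0.7 kcal/mol, the margin being 0.4 kcal/mol, that range's farthest reach from its median; what the margin covers is the correction's spread, not the error of a reaction energy. On this step the coarser rule adds nothing: 3.3 kcal/mol against 3.8 kcal/mol computed, 0.5 kcal/mol apart, inside the coarser rule's margin of 1.8 kcal/mol. The class's rule, worked likewise: 3.3 kcal/mol plus 0.7 kcal/mol gives 4.0 kcal/mol, 0.2 kcal/mol from the computed 3.8 kcal/mol, inside the class's margin of 0.4 kcal/mol; on this step the class's rule is the closer of the two.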